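`C/[CH:5]=[CH:1]/[CH2:8][B-:3](F)(F)[N+:9](C1OCCO1)=[CH2:2]>>C[C@@H:5]([CH2:2][N:9](C1OCCO1)[B:3](F)F)[CH:1]=[CH2:8]`

`CC(C)[N+:9](=[CH2:2])[B-:3](F)(F)[CH2:8]/[CH:1]=[CH:5]/C>>CC(C)[N:9]([CH2:2][C@H:5](C)[CH:1]=[CH2:8])[B:3](F)F`

The two reactions drawn here belong to one class: read from left to right, each is a transfer of the allyl group from boron to the imine carbon within the adduct of an allylborane with an imine, over a ring of six, giving an aminoborane.

Only the group on N9 changes. In the 1,3-dioxolan-2-yl member it is a ring of five atoms, two of them oxygen, bonded to N9 through the carbon that stands between those oxygens. In the isopropyl member it is a carbon bearing two methyl groups, bonded to N9 through that carbon. The rest of the two reactants is identical. B3 carries a formal negative charge and two fluorines, and is bonded to N9 and to C8. N9 carries a formal positive charge and a double bond to the methylene carbon C2. From C8 the chain runs on to C1, which is double-bonded to C5, and C5 bears a methyl group. In both members C5-C2 forms and C8-B3 breaks. C1-C8 rises to a double bond, C5-C1 drops to a single bond and N9-C2 drops to a single bond. The changed group stands on N9, one of the reacting atoms, with C2 and B3 as its neighbours. Each product is an aminoborane: N9 holds the changed group, B3 with its two fluorines, and C2. C2 is bonded to C5, which bears the methyl group and a vinyl group made of C1 and C8.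

Two barriers that lie 1.0 kcal/mol or less apart count as too close to call; no structure is optimised anew for either level: the geometries are those of B3LYP-D3(BJ)/def2-SVP; every barrier below is an electronic energy in the gas phase; the zero of both barriers is the reactant at its lowest located minimum. At B3LYP/def2-SVP the barrier is 5.4 kcal/mol for the 1,3-dioxolan-2-yl member and 9.6 kcal/mol for the isopropyl member; between the two lies a gap of 4.2 kcal/mol, the 1,3-dioxolan-2-yl member being the lower. At B3LYP-D3(BJ)/def2-SVP, the 1,3-dioxolan-2-yl member has a barrier of 3.9 kcal/mol and the isopropyl member one of 7.5 kcal/mol; the 1,3-dioxolan-2-yl member's is the lower by 3.6 kcal/mol. The change from B3LYP/def2-SVP to B3LYP-D3(BJ)/def2-SVP moves the 1,3-dioxolan-2-yl member's barrier by -1.5 kcal/mol and the isopropyl member's by -2.1 kcal/mol: the gap (the isopropyl member's barrier less the 1,3-dioxolan-2-yl member's) goes from +4.2 kcal/mol to +3.6 kcal/mol and so moves by 0.6 kcal/mol. Over 101 counted pairs, made of 97 reactions of this class, 1.5 kcal/mol is the median size of a barrier's move and 0.3 kcal/mol that of a gap's; eight of ten gaps move by 1.1 kcal/mol or less; the order that is called at B3LYP/def2-SVP, in 73 pairs, stands at B3LYP-D3(BJ)/def2-SVP in 64, is turned round in none and is too close to call in 9; the count takes in this pair too. Should a further pair of this class come up, the estimate of the gap at B3LYP-D3(BJ)/def2-SVP is the gap at B3LYP/def2-SVP, to within 1.1 kcal/mol in eight cases of ten; a single barrier is another matter: its median move, 1.5 kcal/mol, is at least twice the gap's, 0.3 kcal/mol; none of these numbers says how accurate either level is. Here the gap moves by 0.6 kcal/mol, which is within the allowance of 1.1 kcal/mol; the pair's order holds: the 1,3-dioxolan-2-yl member has the lower barrier at B3LYP/def2-SVP and at B3LYP-D3(BJ)/def2-SVP.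

How often such an estimate holds was counted on some computed cases of the class; for further cases it may hold less often.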